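The structures of `c1ccc(cc1)/C=C/[c:11]1[cH:9][c:10]([O:7][C:1](C)([CH:8]=[CH2:2])C)[cH:5]c2occc12>>[C@@H:9]1([C:11](/C=C/c2ccccc2)=c2ccoc2=[CH:5][C:10]1=[O:7])[CH2:2][CH:8]=[C:1](C)C` show the reacting atoms plainly. O7 links the ring carbon C10 to C1, and C1 bears two methyl groups and the vinyl group made up of C8 and C2. C9 bears a hydrogen and lies between C10 and C11, and C11 carries the styryl group. The six-membered ring is fused to a furan ring.

In kind, the step is a Claisen shift of an allyl aryl ether.

C2-C9 forms and C1-O7 breaks. O7-C10 and C8-C1 rise to double bonds, and C2-C8 turns into a single bond. In the product, C9 carries a hydrogen and the side chain through C2, and O7 is the carbonyl oxygen on C10.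

From the structures alone, the forecaster reasoned that the ring fusion would leave the ring poorly set up for a shift toward C9, and it judged that the quinoid product should raise the barrier by disturbing both rings. Against this, it argued that the two methyl groups on C1 would weaken the bond to oxygen and stabilise positive character at that carbon. It concluded that the barrier should reflect a balance of these effects. It reasoned that the tertiary carbon would let C1-O7 stretch early and far. It expected the unfavourable product to push the transition state later, with the new bond fairly developed. It also expected C2-C9 to be slightly longer than C1-O7 in a loose structure.

The structures and energies rest on a neural network potential, OrbMol v2. The scale is gas-phase electronic energy, from the reactant-side minimum, unless noted.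

The transition state comes next. Its geometry has a C2-C9 distance of 2.17 Å and C1-O7 at 2.15 Å at the saddle point. Set beside these stand C1-O7 measuring 1.45 Å at the reactant end of the path and C2-C9 measuring 1.57 Å in the path's last minimum. For the forming bond, the blind forecast of 2.38 Å for C2-C9 at the transition state is 0.21 Å longer than the calculated value. The forecast of 2.33 Å for C1-O7 is 0.18 Å longer than the calculated value.

GFN2-xTB gave the Wiberg bond orders. On that scale the saddle point has C2-C9 with a bond order of 0.34 at the transition state and C1-O7 with a bond order of 0.25. Within the ring, the same structure has C10-C9 with a bond order of 1.16, C9-C11 with a bond order of 1.26 and C10-C5 with a bond order of 1.22. Outside the ring, it has O7-C10 with a bond order of 1.44, C8-C1 with a bond order of 1.41 and C2-C8 with a bond order of 1.48.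

How high does this saddle point stand? The step has to clear a 32.9 kcal/mol barrier. The blind forecast of 33.0 kcal/mol for the barrier lies 0.1 kcal/mol over the calculated value. The path began from a single initial conformer.

Where does the step finish? The calculation assigns it a reaction energy of 7.7 kcal/mol between the minima at either end. The potential approximates ωB97M-V with def2-TZVPD. To match DFT on like steps, the energy of the saddle point was lowered by three tenths of a kcal/mol.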